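`COC(=O)C[S@@:7](=[O:8])[S:5][CH2:2]c1ccccc1`

The benzylic carbon C2 carries a phenyl ring and the hydrogen H2, and it is joined to S5. S5 is bonded to S7, which bears the sulfinyl oxygen O8 and a methylene group that leads on to a methyl ester. The reaction as drawn is `COC(=O)C[S@@:7](=[O:8])[S:5][CH2:2]c1ccccc1>>COC(=O)C[S:7][OH:8].c1ccc([CH:2]=[S:5])cc1`. The H2-O8 bond forms, the H2-C2 bond breaks and the S5-S7 bond breaks, while C2-S5 rises to a double bond and S7-O8 drops to a single bond. At the transition state, the reacting atoms form a ring of five atoms. The step drawn here, read from left to right, is a syn elimination of a thiosulfinate over five centres, giving a thiocarbonyl compound and a sulfenic acid.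

How high should the climb be? The forecaster reasoned that the phenyl ring on C2 would conjugate with the developing thiocarbonyl group and would stabilise the transition state. The forecaster reasoned that the S5-S7 bond would be weak and would cost little to break. It judged that O8 would be a good internal base. The long sulfur bonds should let O8 reach H2 with ease. For the overall step, the forecaster reasoned that a strong carbon-hydrogen bond and a weak sulfur-sulfur bond would be traded for an oxygen-hydrogen bond and a weak carbon-sulfur pi bond. Such a poor pi bond should leave the electronic energy uphill, with conjugation to the ring expected to keep it from being worse.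

Unless something else is named, barriers are counted from the reactant at its lowest located minimum and given in electronic energy, in the gas phase, at ωB97M-V/def2-TZVP//B3LYP-D3(BJ)/def2-SVP. The calculation gives the step a 27.9 kcal/mol barrier above the reactant at its lowest located minimum, in electronic energy at ωB97M-V/def2-TZVP//B3LYP-D3(BJ)/def2-SVP in the gas phase. The blind forecast of 26.0 kcal/mol for the barrier in electronic energy above the reactant at its lowest located minimum at ωB97M-V/def2-TZVP//B3LYP-D3(BJ)/def2-SVP in the gas phase came out 1.9 kcal/mol too low, which counts as a hit.

The same saddle point can be counted from a second starting point. From there the step shows a 23.2 kcal/mol barrier above the minimum at the reactant end of the path, in electronic energy at ωB97M-V/def2-TZVP//B3LYP-D3(BJ)/def2-SVP in the gas phase.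

The structures can also be taken through other levels. Level after level on the same structures (the saddle point and the minima on both sides, from B3LYP-D3(BJ)/def2-SVP), the barrier in electronic energy above the reactant at its lowest located minimum in the gas phase reads 15.7 kcal/mol at B3LYP-D3(BJ)/def2-SVP, 24.1 kcal/mol at B3LYP-D3(BJ)/def2-TZVP, 23.9 kcal/mol at PBE0-D3(BJ)/def2-TZVP, 28.4 kcal/mol at ωB97X-D/def2-TZVP and 27.9 kcal/mol at ωB97M-V/def2-TZVP. The first of these values serves as the reference for the shifts. In electronic energy in the gas phase, the change from B3LYP-D3(BJ)/def2-SVP to B3LYP-D3(BJ)/def2-TZVP//B3LYP-D3(BJ)/def2-SVP raises the barrier, counted from the reactant at its lowest located minimum, by 8.4 kcal/mol. In the same way, in electronic energy in the gas phase, the change from B3LYP-D3(BJ)/def2-SVP to PBE0-D3(BJ)/def2-TZVP//B3LYP-D3(BJ)/def2-SVP raises the barrier, counted from the reactant at its lowest located minimum, by 8.2 kcal/mol. And in electronic energy in the gas phase, the change from B3LYP-D3(BJ)/def2-SVP to ωB97X-D/def2-TZVP//B3LYP-D3(BJ)/def2-SVP raises the barrier, counted from the reactant at its lowest located minimum, by 12.7 kcal/mol.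

Where does the step lead? The step has a 6.6 kcal/mol reaction energy between the minima at the two ends of the path, in electronic energy at ωB97M-V/def2-TZVP//B3LYP-D3(BJ)/def2-SVP in the gas phase. The path shows a -2.4 kcal/mol reaction energy between the minima at the two ends of the path, in electronic energy at B3LYP-D3(BJ)/def2-SVP in the gas phase. The calculation adds a 16.5 kcal/mol reaction energy between the separate, relaxed molecules of the two sides, in electronic energy at ωB97M-V/def2-TZVP//B3LYP-D3(BJ)/def2-SVP in the gas phase. The blind forecast of 11.0 kcal/mol for the reaction energy in electronic energy between the separate, relaxed molecules of the two sides at ωB97M-V/def2-TZVP//B3LYP-D3(BJ)/def2-SVP in the gas phase came out 5.5 kcal/mol too low.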